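What sits on the reacting atoms as drawn? The step on the page is `c1ccc([C:5]#[N+:3][CH2-:1])cc1.c1csc([C:9]#[CH:8])c1>>c1ccc([C:5]2=[N:3][CH2:1][C:9](c3cccs3)=[CH:8]2)cc1`. C5 carries a phenyl ring and is bonded to N3. N3 in turn is bonded to the methylene carbon C1. On the other partner, C9 carries a thienyl ring and C8 bears one hydrogen. What has to change? C5-C8 forms and C1-C9 forms. The product on the right is drawn with a five-membered ring.

The step drawn here, read from left to right, is a 1,3-dipolar cycloaddition of a nitrile ylide to an alkyne.

How hard should this be? The forecaster reasoned that the nitrile ylide was among the most reactive dipoles and would bend easily. The forecaster judged the thienyl group a donor, so the alkyne should get no strong electronic acceleration. It expected the bond at C9 to form at the less electrophilic end, which should put the barrier above that of a perfectly matched case. Bending the dipole and distorting the alkyne should set its height. And where should the step end? The forecaster reasoned that two pi bonds would give way to two new single bonds. It expected a negative reaction energy, and it expected the product to keep the conjugation of the imine and the alkene with their aryl groups.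

Which energy is meant, though? Energies are given in electronic energy at ωB97M-V/def2-TZVP//B3LYP-D3(BJ)/def2-SVP in the gas phase and a barrier is counted from the separated molecules, unless something else is named.

How high, then, does the saddle point stand? The calculation finds an 8.7 kcal/mol barrier in electronic energy above the separated molecules at ωB97M-V/def2-TZVP//B3LYP-D3(BJ)/def2-SVP in the gas phase. The blind forecast of 9.0 kcal/mol for the barrier in electronic energy above the separated molecules at ωB97M-V/def2-TZVP//B3LYP-D3(BJ)/def2-SVP in the gas phase turned out 0.3 kcal/mol too high, which counts as a hit.

One level alone settles little for a sceptic, so what do others say of the same structures? With the saddle point and the minima on both sides kept as optimised at B3LYP-D3(BJ)/def2-SVP, the barrier in electronic energy above the separated molecules in the gas phase comes to 4.8 kcal/mol at B3LYP-D3(BJ)/def2-SVP, 3.7 kcal/mol at PBE0-D3(BJ)/def2-SVP, 8.8 kcal/mol at ωB97X-D/6-311+G(d,p) and 8.7 kcal/mol at ωB97M-V/def2-TZVP. And what separates one pair of these levels? Going from B3LYP-D3(BJ)/def2-SVP to ωB97X-D/6-311+G(d,p)//B3LYP-D3(BJ)/def2-SVP, in electronic energy in the gas phase, raises the barrier, counted from the separated molecules, by 4.0 kcal/mol.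

Where does the step lead? The path ends with a -94.3 kcal/mol reaction energy in electronic energy between the minima at the two ends of the path at ωB97M-V/def2-TZVP//B3LYP-D3(BJ)/def2-SVP in the gas phase. The same two minima show a -90.4 kcal/mol reaction energy in electronic energy between the minima at the two ends of the path at B3LYP-D3(BJ)/def2-SVP in the gas phase. The separate molecules give a -98.2 kcal/mol reaction energy in electronic energy between the separate, relaxed molecules of the two sides at ωB97M-V/def2-TZVP//B3LYP-D3(BJ)/def2-SVP in the gas phase. The blind forecast of -66.0 kcal/mol for the reaction energy in electronic energy between the separate, relaxed molecules of the two sides at ωB97M-V/def2-TZVP//B3LYP-D3(BJ)/def2-SVP in the gas phase turned out 32.2 kcal/mol too high.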